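`O=[C:2]=[CH2:7].CC(C(C)C)=[C:3]=[O:5]`

The bond C7-C3 forms between the methylene end of unsubstituted ketene and the central carbon of its partner, and the bond C2-O5 forms between the central carbon of unsubstituted ketene and the oxygen of that partner; C7-C2 drops to a single bond, and C3-O5 drops to a single bond. As drawn, no bond breaks outright.

The unsubstituted ketene is `C=C=O`, labelled `O=[C:2]=[CH2:7]`. Its central carbon, C2, is double-bonded to an unlabelled oxygen and to C7, and C7 carries two hydrogens. The partner is `CC(=C=O)C(C)C`, labelled `CC(C(C)C)=[C:3]=[O:5]`, a disubstituted ketene with C3 as its central carbon and O5 as its oxygen. The end carbon joined to C3 has no label and carries a methyl group and an isopropyl group. These are the only two substituents in the reaction. Both stand next to C3, and neither stands on an atom that gains a bond.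

The product is `C/C(=C1/CC(=O)O1)C(C)C`, labelled `C/C(C(C)C)=[C:3]1/[CH2:7][C:2](=O)[O:5]1`. It contains a four-membered ring of three carbons and one oxygen. Going round this ring, the atoms run C3, C7, C2, O5. C2 keeps its unlabelled oxygen as a carbonyl group, and O5 now joins C2 to C3, so the ring is a cyclic ester. C7 has become a ring methylene group between C3 and C2, still with its two hydrogens. C3 remains double-bonded to the unlabelled end carbon, which lies outside the ring. The methyl and isopropyl groups stay on that carbon, at the far end of the exocyclic double bond.

A card of this reaction's class is counted over 44 reactions that we have computed ourselves, each with a path that joins its two ends; each is, as drawn, a [2+2] cycloaddition of two ketenes to a 4-alkylidene beta-lactone (the diketene type); all of them pair ketene or a monosubstituted ketene with a disubstituted ketene, come from parent structures in which the group on the end carbon of one ketene and the second group, beside methyl, on the end carbon of the other are varied, and have 8 to 10 non-hydrogen atoms in all. A barrier counts from the separated molecules; all energies are electronic, at ωB97M-V/def2-TZVP//B3LYP-D3(BJ)/def2-SVP in the gas phase. The card's barriers have a median of 15.7 kcal/mol; eight of ten lie between 9.5 kcal/mol and 20.2 kcal/mol. The card's test on itself: each member is left out in turn and given the median of the others; the mean absolute error is 3.5 kcal/mol, and 43% of the estimates lie within two kcal/mol. The card's estimate for this reaction, made without it, comes to 15.5 kcal/mol. The barrier from the calculation itself is 24.0 kcal/mol. This barrier lies over the upper end of the span in which eight of ten of the card's barriers lie. At 8.5 kcal/mol too low, the estimate's miss is larger than the card's mean error of 3.5 kcal/mol. At the saddle point, C7-C3 measures 1.63 Å to 2.05 Å in eight of ten of the card's reactions, 1.92 Å by the card's estimate and 1.64 Å in the calculation; C2-O5 measures 2.18 Å to 2.51 Å in eight of ten of the card's reactions, 2.42 Å by the card's estimate and 2.46 Å in the calculation. Judged by how far the bond changes have come, the transition state is central.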